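`C[Si](C)(C)C[B:4](C)[CH2:8][C:9]#[N:1]`

One group is exchanged between these two reactions, and it stands on B4: the (trimethylsilyl)methyl member starts from `C[B:4]([CH2:8][C:9]#[N:1])C[Si](C)(C)C`, the 4-nitrophenyl member from `C[B:4]([CH2:8][C:9]#[N:1])c1ccc([N+](=O)[O-])cc1`. Everything else is shared. In both, B4 also carries a methyl group and is bonded to C8, C8 is bonded to C9, and C9 is the carbon of the cyano group, with N1 as its nitrogen.

Drawn for the (trimethylsilyl)methyl member, the step is `C[Si](C)(C)C[B:4](C)[CH2:8][C:9]#[N:1]>>C[Si](C)(C)C[B:4](C)[N:1]=[C:9]=[CH2:8]`. The boron atom passes from carbon to nitrogen: B4-N1 forms, B4-C8 breaks, C8-C9 rises to a double bond, and C9-N1 drops from a triple to a double bond. The exchanged group is therefore attached directly to the atom that gains one bond and loses another.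

That placing settles nothing by itself, and three things have to be known. How high is the barrier in each member? What happens to the two bonds at B4 at the transition state? And where does each step end?

The barrier comes before anything else. Unless the sentence names something else, read every energy as electronic energy at ωB97M-V/def2-TZVP on geometries from B3LYP-D3(BJ)/def2-SVP in the gas phase and every barrier as measured from the reactant at its lowest located minimum. On that footing, going from the 4-nitrophenyl member to the (trimethylsilyl)methyl member raises the barrier in electronic energy above the reactant at its lowest located minimum at ωB97M-V/def2-TZVP//B3LYP-D3(BJ)/def2-SVP in the gas phase by 6.1 kcal/mol, from 25.0 kcal/mol to 31.1 kcal/mol.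

A gap between two barriers leaves the structures at the top still to be inspected, and the two bonds at B4 are the place to look. The optimised geometries show lengths of 1.73 Å for B4-N1 and 2.08 Å for B4-C8 at the transition state of the (trimethylsilyl)methyl member, and lengths of 1.69 Å for B4-N1 and 2.07 Å for B4-C8 at the transition state of the 4-nitrophenyl member. The bond to start with is the new one, B4-N1, at the atom that bears the exchanged group. Set side by side, B4-N1 at the transition state of the 4-nitrophenyl member, 1.69 Å, is shorter than that bond at the transition state of the (trimethylsilyl)methyl member, 1.73 Å.

Then comes the bond that leaves that same atom, and with it the question of how evenly the bonds change. Here a definition is needed: bond orders are Wiberg bond orders in the IAO basis, at B3LYP-D3(BJ)/def2-SVP. For B4-C8 and for the progress of both bonds, the two members are about the same in the B4-C8 distance, the mean share of their change in bond order that the two forming and breaking bonds have made and the synchronicity, all at the transition state.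

Where on the path does each transition state stand? In the calculation, the transition state is central in both members.

Next, the end of the step, counted against each starting structure. The reaction energy in electronic energy between the reactant and the product, each at its lowest located minimum at ωB97M-V/def2-TZVP//B3LYP-D3(BJ)/def2-SVP in the gas phase for the 4-nitrophenyl member, -1.8 kcal/mol, is lower than that for the (trimethylsilyl)methyl member, 2.2 kcal/mol.

One check is left: how far does the gap between the members hang on the method behind the energies? The barrier in electronic energy above the reactant at its lowest located minimum at B3LYP-D3(BJ)/def2-SVP in the gas phase for the (trimethylsilyl)methyl member, 31.5 kcal/mol, is higher than that for the 4-nitrophenyl member, 25.4 kcal/mol.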